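`Cl[C:8]([CH:2]=[C:7]=[O:9])=[O:4].COC[CH:5]=[O:10]>>COC[C@H:5]1[O:4][C:8](Cl)=[CH:2][C:7](=[O:9])[O:10]1`

`FC(F)(F)[C:8]([CH:2]=[C:7]=[O:9])=[O:4].COC[CH:5]=[O:10]>>COC[C@@H:5]1[O:4][C:8](C(F)(F)F)=[CH:2][C:7](=[O:9])[O:10]1`

The two reactions shown share their class: either one, taken from left to right as drawn, is a [4+2] cycloaddition of an alpha-oxoketene with a carbonyl compound to a 1,3-dioxin-4-one.

The same aldehyde stands on the left-hand side of the chloro member and of the trifluoromethyl member: carbonyl carbon C5, carbonyl oxygen O10, and a methoxymethyl group on C5. Beside it stands the alpha-oxoketene, with the same backbone in both members. C8 carries O4 as a carbonyl oxygen and is joined to C2, C2 is double-bonded to C7, and C7 is double-bonded to O9. The right-hand side of each reaction is one molecule with a six-membered ring. Round that ring run O4, C5, O10, C7, C2 and C8, with O9 as a carbonyl oxygen on C7 outside the ring. Two bonds are new on the right: O4-C5 and C7-O10. No pair of atoms bonded on the left is parted on the right. C5-O10 drops to a single bond, O4-C8 drops to a single bond and C2-C7 drops to a single bond, while C8-C2 rises to a double bond. The one group that is changed sits on C8: chlorine in the chloro member, and a trifluoromethyl group, joined through its carbon, in the trifluoromethyl member. On both sides that group stands on an atom whose bonds change, and C8 is bonded to O4, an atom of the new bond O4-C5.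

Structures are not part of the comparison: reactants and products are those optimised at B3LYP-D3(BJ)/def2-SVP for both levels; right-hand side less left-hand side, taken between the separate, relaxed molecules of the two sides: that is either member's reaction energy; neither the kind of energy nor the medium changes: each number is an electronic reaction energy in the gas phase; lower means more negative or less positive, and a lower member is named only where the two differ by more than 1.0 kcal/mol.

For the reaction energy at B3LYP/def2-SVP the calculation returns -18.2 kcal/mol for the chloro member and -28.7 kcal/mol for the trifluoromethyl member: a difference of 10.5 kcal/mol, and the trifluoromethyl member lies lower.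

At B3LYP-D3(BJ)/def2-SVP, -23.0 kcal/mol is computed as the reaction energy of the chloro member, -33.9 kcal/mol as that of the trifluoromethyl member; the trifluoromethyl member's reaction energy is the lower of the two, by 10.9 kcal/mol.

Subtracting the chloro member's reaction energy from the trifluoromethyl member's gives the energy of a formal exchange: the trifluoromethyl member's reaction forwards, the chloro member's backwards.

The step from B3LYP/def2-SVP to B3LYP-D3(BJ)/def2-SVP changes the reaction energy of the chloro member by -4.8 kcal/mol and that of the trifluoromethyl member by -5.2 kcal/mol; the difference was -10.5 kcal/mol and becomes -10.9 kcal/mol: a change of 0.4 kcal/mol.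

For 828 counted pairs from 470 reactions of the class, the median shift of a reaction energy is 5.6 kcal/mol in size, the median change of a difference 0.5 kcal/mol; eight in ten differences change by 1.1 kcal/mol or less; a lower member can be named at B3LYP/def2-SVP in 572 pairs: at B3LYP-D3(BJ)/def2-SVP the same member is lower in 503, the other in 1, and the call is too close in 68; the pairs counted for the class include this pair.

If a further pair from the class is to be judged, estimate the difference at B3LYP-D3(BJ)/def2-SVP by the one at B3LYP/def2-SVP; eight times out of ten the two lie within 1.1 kcal/mol; in 503 of the 572 ranked pairs the lower member stays the same; for a single reaction energy the median shift is 5.6 kcal/mol: at least twice a difference's 0.5 kcal/mol; agreement between the two settings is counted; the accuracy of either level is a separate matter.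

Held against that rule, this pair's difference changes by 0.4 kcal/mol, within the rule's 1.1 kcal/mol; the trifluoromethyl member stays the lower member, at B3LYP/def2-SVP and at B3LYP-D3(BJ)/def2-SVP.

How often such an estimate holds was counted on some computed cases of the class; for further cases it may hold less often.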